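The reacting atoms can be read from the labelled scheme `COC(=O)[c:7]1c(=O)o[cH:2][cH:1][cH:5]1.C[C:9](F)=[CH2:3]>>COC(=O)[C@@:7]12C(=O)O[C@@H:2]([CH:1]=[CH:5]1)[CH2:3][C@@:9]2(C)F`. On the ring, C7 carries the methyl ester group and is bonded to the ring carbonyl carbon, whereas C2 carries one hydrogen and is bonded to the ring oxygen. In the alkene, C9 carries fluorine and a methyl group, and C3 is a methylene end. The step drawn here, read from left to right, is a Diels-Alder reaction of a 2-pyrone with an alkene. Two bonds form, C7-C9 and C2-C3. The new C7-C9 bond joins two carbons that carry no hydrogen. Within the ring, C5-C1 rises to a double bond, while C7-C5 and C1-C2 each drop to a single bond. In the alkene part, C9-C3 drops to a single bond.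

How high is the barrier of this step? And what does that word mean, when one saddle point can be quoted in several kinds of energy and from two zeros? The level is ωB97M-V/def2-TZVP//B3LYP-D3(BJ)/def2-SVP in the gas phase and the energies are given in electronic energy, unless something else is named; a barrier is counted from the separated molecules. On that footing the step faces a barrier in electronic energy above the separated molecules at ωB97M-V/def2-TZVP//B3LYP-D3(BJ)/def2-SVP in the gas phase that comes to 20.8 kcal/mol.

Which way does the figure move as the kinds of energy succeed one another? Next comes a barrier in electronic energy with zero-point energy above the separated molecules at ωB97M-V/def2-TZVP//B3LYP-D3(BJ)/def2-SVP in the gas phase that comes to 22.0 kcal/mol. The ladder continues with a barrier in enthalpy above the separated molecules at ωB97M-V/def2-TZVP//B3LYP-D3(BJ)/def2-SVP in the gas phase that comes to 21.4 kcal/mol. The following rung is a barrier in free energy (harmonic, 1 atm) above the separated molecules at ωB97M-V/def2-TZVP//B3LYP-D3(BJ)/def2-SVP in the gas phase that comes to 35.9 kcal/mol. Beside it stands a barrier in free energy (low modes after Grimme, 1 atm) above the separated molecules at ωB97M-V/def2-TZVP//B3LYP-D3(BJ)/def2-SVP in the gas phase that comes to 36.0 kcal/mol. The standard state of a free energy names the reference at which each species is counted, and for dissolved species that reference is a fixed concentration in place of a fixed gas pressure. The two remaining entries on this ladder are a barrier in free energy (harmonic, 1 M) above the separated molecules at ωB97M-V/def2-TZVP//B3LYP-D3(BJ)/def2-SVP in the gas phase that comes to 34.0 kcal/mol and a barrier in free energy (low modes after Grimme, 1 M) above the separated molecules at ωB97M-V/def2-TZVP//B3LYP-D3(BJ)/def2-SVP in the gas phase that comes to 34.1 kcal/mol.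

From where is the barrier counted? The two partners also form a complex at the reactant end of the path, and that minimum offers a second zero. From this zero the calculation yields a barrier in electronic energy above the complex of the two partners at ωB97M-V/def2-TZVP//B3LYP-D3(BJ)/def2-SVP in the gas phase that comes to 27.4 kcal/mol. Next come a barrier in electronic energy with zero-point energy above the complex of the two partners at ωB97M-V/def2-TZVP//B3LYP-D3(BJ)/def2-SVP in the gas phase that comes to 27.8 kcal/mol and a barrier in enthalpy above the complex of the two partners at ωB97M-V/def2-TZVP//B3LYP-D3(BJ)/def2-SVP in the gas phase that comes to 26.7 kcal/mol. The free-energy entries on this count are a barrier in free energy (harmonic, 1 atm) above the complex of the two partners at ωB97M-V/def2-TZVP//B3LYP-D3(BJ)/def2-SVP in the gas phase that comes to 30.5 kcal/mol and a barrier in free energy (harmonic, 1 M) above the complex of the two partners at ωB97M-V/def2-TZVP//B3LYP-D3(BJ)/def2-SVP in the gas phase that comes to 30.5 kcal/mol.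

How far apart do the two zeros lie? Counted from the complex of the two partners the barrier in electronic energy at B3LYP-D3(BJ)/def2-SVP in the gas phase is 9.5 kcal/mol higher than counted from the separated molecules. Keep basis-set superposition in mind: with a double-zeta basis, partners that sit close use each other's basis functions, so the complex and the saddle point both come out a few kcal/mol too low relative to the separated molecules.

The step ends with a -14.0 kcal/mol reaction energy in electronic energy between the minima at the two ends of the path at B3LYP-D3(BJ)/def2-SVP in the gas phase. The path closes with a -22.1 kcal/mol reaction energy in electronic energy between the minima at the two ends of the path at ωB97M-V/def2-TZVP//B3LYP-D3(BJ)/def2-SVP in the gas phase.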